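What could the forecaster see, and what stayed hidden from it? It had the drawn step, `C[O:9][C:4](=O)[NH:7][CH2:6]C>>C[O:9][CH2:6]C.O=[C:4]=[NH:7]`, and nothing of the calculation. On the left, C4 carries a doubly bonded oxygen, the oxygen O9 with its methyl group, and the nitrogen N7. N7 in turn carries C6, the methylene end of an ethyl group. On the right, C6 is joined to O9 in one molecule. C4 and N7 remain in the other, with C4 doubly bonded to its oxygen and to N7. So C6-O9 forms, C6-N7 breaks, C4-O9 breaks, and N7-C4 rises to a double bond. The drawing fixes all of this. It leaves open how high the barrier stands, how long the changing bonds are at the saddle point, and how far each has come there.

The forecaster pictured C6 migrating from N7 to O9 in a tight ring of the four atoms C4, N7, C6 and O9. It reasoned that this carbon would pass between nitrogen and oxygen at an acute angle. The forecaster thought such a shift of a saturated carbon would be costly, because neither the forming nor the breaking bond at C6 could develop along a straight axis. The forecaster judged that the methyl groups would be spectators. It expected no rescue from the carbonyl group, since the stabilisation of the conjugated starting molecule would be spent before the new cumulated group had formed. The forecaster reasoned that the products would be less stabilised than the starting molecule, so the step would be uphill. That slope should push the saddle point past the midpoint, but the coupling of all three bond changes should keep it from lying very late. The forecaster concluded that the saddle point would be central, with C6 roughly equally distant from N7 and O9. It guessed a figure for the barrier and a stretched length for each of the two breaking bonds.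

How high is the climb? The count needs its terms: barriers are counted from the minimum at the reactant end of the path; unless something else is named they are given in electronic energy, in the gas phase, at ωB97M-V/def2-TZVP//B3LYP-D3(BJ)/def2-SVP. For this step the calculation arrives at a 90.6 kcal/mol barrier in electronic energy above the minimum at the reactant end of the path at ωB97M-V/def2-TZVP//B3LYP-D3(BJ)/def2-SVP in the gas phase. The blind forecast of 68.0 kcal/mol for the barrier in electronic energy above the minimum at the reactant end of the path at ωB97M-V/def2-TZVP//B3LYP-D3(BJ)/def2-SVP in the gas phase was 22.6 kcal/mol too low. What separates the two ends in energy? The balance of the step comes to a 25.8 kcal/mol reaction energy in electronic energy between the minima at the two ends of the path at ωB97M-V/def2-TZVP//B3LYP-D3(BJ)/def2-SVP in the gas phase.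

Is there a genuine saddle point between those ends, and what kind of path passes over it? The optimised structure has a single imaginary frequency of 624i cm-1, and the path has a single stage. What moves in that mode? C6-O9 makes up 46% of the stretching of the three forming and breaking bonds in the imaginary mode, C6-N7 makes up 43% of the stretching of the three forming and breaking bonds in the imaginary mode, and C4-O9 makes up 11% of the stretching of the three forming and breaking bonds in the imaginary mode.

Now the lengths, one bond at a time. At the bond joining the ethyl group to nitrogen, the calculation has a C6-N7 distance of 1.45 Å at the reactant end of the path and a C6-N7 distance of 2.25 Å at the transition state. The forecast of 2.08 Å for C6-N7 was 0.17 Å too short. The bond from C4 to the methoxy oxygen comes with a C4-O9 distance of 1.36 Å at the reactant end of the path and a C4-O9 distance of 1.48 Å at the transition state. The forecast of 1.95 Å for C4-O9 was 0.47 Å too long. And what of the new bond at C6? The computed geometry has a C6-O9 distance of 2.04 Å, beside a C6-O9 distance of 1.41 Å at the product end of the path.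

Lengths leave open how much of each bond remains, and where the charge sits. Both questions need their own terms: bond orders are Wiberg bond orders in the IAO basis and charges are IAO charges, at B3LYP-D3(BJ)/def2-SVP. At the nitrogen the calculation has N7 with a charge of -0.35 e at the reactant end of the path and N7 with a charge of -0.58 e at the transition state. Beside these stand C6 with a charge of -0.12 e at the reactant end of the path and C6 with a charge of 0.01 e at the transition state. For the bonds, the optimised structure carries a C6-O9 bond order of 0.35 and an N7-C4 bond order of 1.48. The bond order of C6-N7 at the transition state, 0.35, is smaller than that of C4-O9, 0.76. How far has each bond come? C6-N7 has covered 65% of the way to its product bond order at the transition state, C6-O9 has covered 36% of the way to its product bond order, and C4-O9 has covered 25% of the way to its product bond order. The three forming and breaking bonds have made 42% of their change in bond order on average. At the transition state, C6-O9 is less advanced than C6-N7, and at the transition state, C4-O9 is less advanced than C6-N7. Where, then, does the saddle point stand on the path? The blind forecast that the transition state would be central holds: the saddle point is central.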